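`c1cncc([C:4]2=[CH:6][C@H:2]3O[C@@H:7]2[CH:3]=[CH:9]3)c1`

A pyridine ring sits on C4, joined through the ring carbon one carbon away from its nitrogen, and C4 is bonded to C7: `c1cncc([C:4]2=[CH:6][C@H:2]3O[C@@H:7]2[CH:3]=[CH:9]3)c1>>[CH:9]#[CH:3].c1cncc(-[c:4]2[cH:7]o[cH:2][cH:6]2)c1`. As drawn, from left to right, this step is a retro-Diels-Alder loss of an alkyne from a 7-oxanorbornadiene to a furan.

How is the reactant `[CH:9]1=[CH:3][C@H:7]2O[C@@H:2]1[CH:6]=[C:4]2c1cccnc1` built? C2 and C7 are its bridgeheads, linked by one oxygen atom and by two carbon bridges. In one bridge, C6 is bonded to C2 and C4 to C7, with a double bond C4-C6. In the other, C9 is bonded to C2 and C3 to C7, with a double bond C9-C3. C2, C3, C6, C7 and C9 each bear one hydrogen; C4 bears none.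

What stands on the product side? Acetylene, `[CH:9]#[CH:3]`, holds C3 and C9. The other product, `c1cncc(-[c:4]2[cH:6][cH:2]o[cH:7]2)c1`, is a furan with C2 and C7 next to the ring oxygen and the pyridine ring on C4.

Which bonds are gone, and which are new? C7-C3 and C2-C9 break. No pair of atoms that stands unbonded in the reactant is bonded on the product side. C4-C6 drops to a single bond, C7-C4 and C6-C2 rise to double bonds, and C9-C3 rises to a triple bond.

The comparison is of electronic energies in the gas phase; the two levels differ in how the energy is computed, not in the structures: the geometries are those of B3LYP-D3(BJ)/def2-SVP; reaction energies are differences between the separate, relaxed molecules of the two sides. For this step the calculation gives a reaction energy of 15.2 kcal/mol at B3LYP-D3(BJ)/def2-SVP and of 10.9 kcal/mol at B3LYP-D3(BJ)/def2-TZVP: a shift of -4.3 kcal/mol. For this class (242 counted steps), the same change of level shifts the reaction energy by -4.5 kcal/mol in the median, by -6.1 kcal/mol to -3.8 kcal/mol in eight of ten; this step is among those counted and lies inside that span. On a further step of the class, the reaction energy at B3LYP-D3(BJ)/def2-TZVP is estimated as the one at B3LYP-D3(BJ)/def2-SVP less 4.5 kcal/mol; 1.6 kcal/mol is the margin, as far as that span reaches from the median; the margin is on the shift between the two levels alone, not on how accurate either level is. Worked on this step, 15.2 kcal/mol less 4.5 kcal/mol makes 10.7 kcal/mol, against 10.9 kcal/mol at B3LYP-D3(BJ)/def2-TZVP; the difference, 0.2 kcal/mol, is inside the margin.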